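`C/[C:7](c1c(F)c(F)c(F)c(F)c1F)=[S+:6]\[O-:4].FC(F)(F)[C:5]#[CH:3]>>C[C@@:7]1(c2c(F)c(F)c(F)c(F)c2F)[S:6][O:4][C:5](C(F)(F)F)=[CH:3]1`

`C/[C:7](C1OCCO1)=[S+:6]\[O-:4].FC(F)(F)[C:5]#[CH:3]>>C[C@@:7]1(C2OCCO2)[S:6][O:4][C:5](C(F)(F)F)=[CH:3]1`

Taken from left to right as drawn, the one reaction is a 1,3-dipolar cycloaddition of a sulfine (a thiocarbonyl oxide) to an alkyne and so is the other.

The pentafluorophenyl member and the 1,3-dioxolan-2-yl member have the same alkyne on the left-hand side: C3, which carries a hydrogen, is triple-bonded to C5, which carries a trifluoromethyl group. With it stands in each case a sulfine, in which C7 bears a methyl group and is double-bonded to S6, and S6, with a formal positive charge, is bonded to O4, with a formal negative charge. On the right-hand side of each reaction stands a single molecule with a five-membered ring, running C7, S6, O4, C5, C3 and back to C7, and with formal charges on neither S6 nor O4. Two bonds are new there in both reactions: C7-C3 forms, and O4-C5 forms. C7-S6 drops to a single bond. C3-C5, triple on the left-hand side, is a double bond on the right-hand side.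

The one group that is changed is the second substituent on C7. In the pentafluorophenyl member it is a six-membered carbon ring carrying five fluorine atoms, joined to C7 through its remaining ring carbon. In the 1,3-dioxolan-2-yl member it is a saturated five-membered ring of three carbons and two oxygens, joined to C7 through the carbon that lies between the two oxygens. On each side of each reaction the group sits directly on C7, an atom whose bonds change: on the left-hand side on the carbon of the C7-S6 double bond, on the right-hand side on the ring carbon that also holds S6, C3 and the methyl group.

Gas phase and electronic energy are common to the four reaction energies; lower means further towards the negative; at 1.0 kcal/mol or less apart, two reaction energies are too close to call; either member's reaction energy is a difference between the separate, relaxed molecules of the two sides: right-hand side less left-hand side; structures are not part of the comparison: reactants and products are those optimised at B3LYP-D3(BJ)/def2-SVP for both levels.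

At B3LYP/def2-SVP the pentafluorophenyl member shows a reaction energy of -55.0 kcal/mol, the 1,3-dioxolan-2-yl member one of -61.4 kcal/mol; the 1,3-dioxolan-2-yl member's reaction energy is the lower of the two, by 6.4 kcal/mol.

The pentafluorophenyl member's reaction energy at B3LYP-D3(BJ)/def2-SVP amounts to -62.2 kcal/mol, the 1,3-dioxolan-2-yl member's to -68.2 kcal/mol: the 1,3-dioxolan-2-yl member is lower in reaction energy by 6.0 kcal/mol.

Subtracting the pentafluorophenyl member's reaction energy from the 1,3-dioxolan-2-yl member's gives the energy of a formal exchange: the 1,3-dioxolan-2-yl member's reaction forwards, the pentafluorophenyl member's backwards.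

The pentafluorophenyl member's reaction energy shifts by -7.2 kcal/mol between B3LYP/def2-SVP and B3LYP-D3(BJ)/def2-SVP; the 1,3-dioxolan-2-yl member's shifts by -6.8 kcal/mol; the difference between the two changes by 0.4 kcal/mol, from -6.4 kcal/mol to -6.0 kcal/mol.

The count for this class covers 566 pairs built from 461 reactions: signs aside, the median is 8.4 kcal/mol for a reaction energy's shift and 0.7 kcal/mol for a difference's change, and 1.3 kcal/mol bounds the change in eight pairs out of ten; 429 pairs can be ranked at B3LYP/def2-SVP, and at B3LYP-D3(BJ)/def2-SVP the ranking is unchanged in 390, reversed in 1 and lost, as too close, in 38; this pair is part of that count.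

Looking ahead to the next pair of this class, carry the difference at B3LYP/def2-SVP over unchanged; eight times out of ten the difference at B3LYP-D3(BJ)/def2-SVP lies within 1.3 kcal/mol of that; of the 429 ranked pairs the ranking survives in 390; one reaction energy alone shifts by 8.4 kcal/mol in the median, at least double the 0.7 kcal/mol of a difference; agreement between the two settings is counted; the accuracy of either level is a separate matter.

This pair: a change of 0.4 kcal/mol in the difference, within the 1.3 kcal/mol that covers eight pairs in ten; the ranking is the same both times: the 1,3-dioxolan-2-yl member lies lower at B3LYP/def2-SVP and at B3LYP-D3(BJ)/def2-SVP.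

How often such an estimate holds was counted on some computed cases of the class; for further cases it may hold less often.

The def2-SVP basis is too small for the bonds of oxidised sulfur. The reaction energies are better taken from ωB97M-V/def2-TZVP, which on the same geometries gives -52.8 kcal/mol for the pentafluorophenyl member and -56.9 kcal/mol for the 1,3-dioxolan-2-yl member.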